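`C[C:9]1([CH:6]=[C:5]=[O:1])C=N[N:3]1N`

The bonds change within a ring of four atoms at the saddle point: N3, C5, C6 and C9. In the reactant `C[C:9]1([CH:6]=[C:5]=[O:1])C=N[N:3]1N`, C9 is a ring carbon that carries a methyl group, the ring nitrogen N3 and a side chain that begins at C6. C6 is doubly bonded to C5, and C5 is doubly bonded to O1, so the side chain is a ketene. N3 also bears an amino group and is bonded to the second ring nitrogen. In the product `C[c:9]1cn[n:3](N)[c:5](=[O:1])[cH:6]1`, N3 is bonded to C5, and C9 is linked to N3 only through C6 and C5 on one side and through the other two ring atoms on the other. Two bonds are therefore rewritten in the drawing. N3-C5 forms, and N3-C9 breaks. The nitrogen thus moves from C9 along the chain to the central ketene carbon, and the small ring of the reactant opens into a six-membered ring that holds C5 as a carbonyl carbon.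

How high is the saddle point of this shift, and how much does the answer depend on the level at which the energy is evaluated? The geometries were optimised at B3LYP-D3(BJ)/def2-SVP; all other levels are single points on them. As a convention for what comes next, unless something else is named, an energy here is an electronic energy at B3LYP-D3(BJ)/def2-SVP in the gas phase, and a barrier is counted from the minimum at the reactant end of the path. For the climb the calculation gives a 25.8 kcal/mol barrier in electronic energy above the minimum at the reactant end of the path at B3LYP-D3(BJ)/def2-SVP in the gas phase, and for the whole step a reaction energy of -66.0 kcal/mol in electronic energy between the minima at the two ends of the path at B3LYP-D3(BJ)/def2-SVP in the gas phase.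

What does the same functional give when its dispersion term is left out? The calculation gives a 26.1 kcal/mol barrier in electronic energy above the minimum at the reactant end of the path at B3LYP/def2-SVP//B3LYP-D3(BJ)/def2-SVP in the gas phase; at B3LYP-D3(BJ)/def2-SVP, in electronic energy, the D3(BJ) dispersion term moves the barrier, counted from the minimum at the reactant end of the path, by 0.3 kcal/mol, which counts as about the same.

What do the two other functionals, each with the other basis set, give? The calculation gives a 32.2 kcal/mol barrier in electronic energy above the minimum at the reactant end of the path at M06-2X/def2-TZVP//B3LYP-D3(BJ)/def2-SVP in the gas phase, beside a reaction energy of -59.5 kcal/mol in electronic energy between the minima at the two ends of the path at M06-2X/def2-TZVP//B3LYP-D3(BJ)/def2-SVP in the gas phase. Against the geometry's own level, going from B3LYP-D3(BJ)/def2-SVP to M06-2X/def2-TZVP//B3LYP-D3(BJ)/def2-SVP, in electronic energy in the gas phase, raises the barrier, counted from the minimum at the reactant end of the path, by 6.4 kcal/mol. With the remaining functional the calculation gives a 30.8 kcal/mol barrier in electronic energy above the minimum at the reactant end of the path at ωB97M-V/def2-TZVP//B3LYP-D3(BJ)/def2-SVP in the gas phase, beside a reaction energy of -56.9 kcal/mol in electronic energy between the minima at the two ends of the path at ωB97M-V/def2-TZVP//B3LYP-D3(BJ)/def2-SVP in the gas phase. According to the calculation, going from B3LYP-D3(BJ)/def2-SVP to ωB97M-V/def2-TZVP//B3LYP-D3(BJ)/def2-SVP, in electronic energy in the gas phase, raises the barrier, counted from the minimum at the reactant end of the path, by 5.1 kcal/mol.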